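The forecaster thought at once of a cycloaddition in which both partners would be short of electron density. The starting materials are `FC(F)(F)[C:5]([CH:3]=[CH2:2])=[CH2:8]` and `CN(C)C(=O)[CH:1]=[CH2:9]`, and the product is the cyclohexene `CN(C)C(=O)[C@@H:1]1[CH2:8][C:5](C(F)(F)F)=[CH:3][CH2:2][CH2:9]1`. Read off the drawings, the job is clear enough. C2-C9 forms and C8-C1 forms. C2-C3 drops to a single bond, C5-C8 drops to a single bond, C9-C1 drops to a single bond, and C3-C5 rises to a double bond. The trifluoromethyl group stands on C5, next to the methylene end C8. The dimethylamide group hangs on C1, while C9 is a plain methylene end, as is C2.

The forecaster reasoned that the trifluoromethyl group would pull electron density out of the four-carbon unit. It reasoned that the dimethylamide group should be a weaker acceptor than an ester or an aldehyde, because the nitrogen lone pair was thought to feed back into the carbonyl. The forecaster concluded that the orbital match would be mediocre, so the barrier should come out above that of an unsubstituted case.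

On the geometry, the forecaster argued that the two new bonds should differ in length. C2-C9 joins two unsubstituted methylene ends and was expected to be the shorter contact at the saddle point. C8-C1 was expected to be the longer one, because the forecaster judged the amide-bearing carbon to be the less reactive end. The forecaster thought that the substituents would slow the reaction without pushing the geometry toward either side, so the transition state should be central.

Now to the calculation, with names settled beforehand: partner A is `[CH2:2]=[CH:3][C:5](=[CH2:8])C(F)(F)F`, which bears C2, C3, C5 and C8, and partner B is `[CH2:9]=[CH:1]C(=O)N(C)C`, which bears C1 and C9. The optimised saddle point is an endo arrangement in which the amide carbonyl is s-cis to the C9-C1 double bond and the reacting atoms form a ring of six atoms, and it carries a single imaginary frequency of 448i cm-1. In that structure we find C2-C9 at 2.15 Å at the transition state. On this distance, the forecast of 2.12 Å for C2-C9 was 0.03 Å too short, which counts as a hit. The other contact appears as C8-C1 at 2.41 Å. The forecast of 2.32 Å for C8-C1 was 0.09 Å too short, which counts as a hit. For scale, the finished ring has C2-C9 at 1.53 Å at the product end of the path and C8-C1 at 1.54 Å.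

How far along are the bonds at that point? A word on definitions: charges are IAO charges and bond orders are Wiberg bond orders in the IAO basis, at B3LYP-D3(BJ)/def2-SVP. Among the forming contacts the analysis shows C2-C9 with a bond order of 0.40 at the transition state and C8-C1 with a bond order of 0.28. The bonds of the old framework stand as C2-C3 with a bond order of 1.50, C5-C8 with a bond order of 1.53 and C9-C1 with a bond order of 1.50, beside C3-C5 with a bond order of 1.32. Expressed as progress, the two forming bonds have made 34% of their change in bond order on average. As to where the saddle point lies on the path, the blind forecast that the transition state would be central does not hold: this is an early transition state. Electron flow between the two molecules can be followed too: partner A has given up 0.03 e of charge at the transition state, and partner B has taken up 0.03 e of charge at the transition state.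

What remains is the height of the climb. The convention is this: barriers are counted from the separated molecules; unless something else is named they are given in electronic energy, in the gas phase, at ωB97M-V/def2-TZVP//B3LYP-D3(BJ)/def2-SVP. Splitting the climb into its parts at the level of the geometry, the 18.0 kcal/mol of electronic energy to distort partner A, the 8.2 kcal/mol of electronic energy to distort partner B and the electronic interaction energy of -19.9 kcal/mol between them add up to the barrier of 6.3 kcal/mol in electronic energy above the separated molecules at B3LYP-D3(BJ)/def2-SVP in the gas phase. The overall change from starting materials to the cyclohexene is a -51.3 kcal/mol reaction energy in electronic energy between the separate, relaxed molecules of the two sides at ωB97M-V/def2-TZVP//B3LYP-D3(BJ)/def2-SVP in the gas phase. With the refined energies the calculation arrives at a barrier of 13.7 kcal/mol in electronic energy above the separated molecules at ωB97M-V/def2-TZVP//B3LYP-D3(BJ)/def2-SVP in the gas phase. Set against that figure, the blind forecast of 21.5 kcal/mol for the barrier in electronic energy above the separated molecules at ωB97M-V/def2-TZVP//B3LYP-D3(BJ)/def2-SVP in the gas phase was 7.8 kcal/mol too high.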